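Question: for the step `CN1CCC[C@@](NC(=O)c2ccc(C(F)(F)F)cc2[S@@:3]([CH2:9][CH:1]=[CH2:8])=[O:2])(c2ccccc2)C1>>[C@@]1(CCCN(C1)C)(c1ccccc1)NC(c1ccc(C(F)(F)F)cc1[S:3][O:2][CH2:8][CH:1]=[CH2:9])=O`, how high does the barrier lie, and how long are C8-O2 and C9-S3 in the transition structure?

The forecaster pictured a single cyclic step running through S3, O2, C8, C1 and C9. Read left to right, the step is a [2,3]-sigmatropic shift of an allyl sulfoxide. In the reactant, S3 bears O2, the aryl ring and the allyl group, which is joined through C9 and has its double bond between C1 and C8. In the product, O2 links S3 and C8, and the double bond lies between C1 and C9. C8-O2 forms and C9-S3 breaks. C1-C9 becomes a double bond, while C8-C1 and S3-O2 drop to single bonds.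

The forecaster reasoned that the weak allylic carbon-sulfur bond and the favourable cyclic geometry should hold the barrier down. It judged that the trifluoromethyl group and the ortho amide carbonyl should make sulfur a better acceptor and lower the barrier slightly. A contact between the amide hydrogen and O2 should steady the reactant and raise the barrier somewhat. The forecaster concluded that these effects would nearly cancel. The forecaster reasoned that the large size of sulfur and considerable cleavage should stretch C9-S3 strongly at the transition state. It thought that C8-O2 should be long there but clearly engaged.

Now the calculation. Structures and energies come from OrbMol v2, which is a neural network potential. Energies are gas-phase electronic energy, measured from the starting minimum, save where noted. The step as a whole has a -0.5 kcal/mol reaction energy, between the two end minima. The climb to the saddle point comes out as a barrier of 24.0 kcal/mol, and the blind forecast of 20.0 kcal/mol for the barrier ended up 4.0 kcal/mol too low. The path started from a single starting conformer.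

Next come the bonds. GFN2-xTB supplied the bond orders, of Wiberg's kind. The three bonds that stay in place show an S3-O2 bond order of 1.61 at the saddle point, a C1-C9 bond order of 1.50 and a C8-C1 bond order of 1.45.

The breaking bond comes next. The reactant has C9-S3 at 1.83 Å at the reactant end of the path. The saddle point shows a C9-S3 bond order of 0.35 at the saddle. Its geometry has C9-S3 at 2.46 Å at the saddle point, and the forecast of 2.38 Å for C9-S3 came out 0.08 Å too short.

The forming bond remains. At the transition state it has a C8-O2 bond order of 0.33. The optimised product has C8-O2 measuring 1.44 Å at the path's end. The computed saddle point shows a C8-O2 distance of 2.04 Å in the transition state, and the forecast of 2.10 Å for C8-O2 proved 0.06 Å too long. The potential mimics ωB97M-V with def2-TZVPD. The energy of the saddle point was lowered by three tenths of a kcal/mol, a correction fitted to DFT on steps of this kind. The gas-phase reaction energy does not settle the direction: in solution an allylic sulfoxide is usually more stable than its sulfenate, though less so with an electron-poor ring on sulfur.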